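Student: In `C[CH:8](C)[O:5][C@@H:4](C)[O:6]O>>C[CH:4]=[O:5].C[CH:8](C)[O:6]O`, what does the molecule go through on the way from one piece to two?

Tutor: Let us begin at the reactant end of the path, with every bond still as drawn. The reactant is `C[CH:8](C)[O:5][C@@H:4](C)[O:6]O`. Its carbon C4 carries a methyl group, a hydrogen and two oxygens. One of these, O5, is the ether oxygen that links C4 to the isopropyl carbon C8. The other, O6, is the inner oxygen of the hydroperoxy group. The products are `C[CH:4]=[O:5]` and `C[CH:8](C)[O:6]O`. Reading one side against the other tells us what has to happen. C8-O5 breaks, so the isopropyl group leaves the ether oxygen. C8-O6 forms, so that same carbon ends up on the hydroperoxy oxygen. C4-O6 breaks, which separates the two fragments. C4-O5 rises to a double bond and becomes the carbonyl group of the aldehyde. The four reacting atoms C8, O5, C4 and O6 form a ring of four atoms at the transition state.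

That leaves the open questions. Where on the path does the transition state lie? How high is it? Do the bonds at C8 change together, or one after the other?

Two conventions come before any number. For the bonds, bond orders are Wiberg bond orders in the IAO basis and charges are IAO charges. For the energies, energies are given in electronic energy at B3LYP-D3(BJ)/def2-SVP in the gas phase, unless something else is named, and a barrier is counted from the minimum at the reactant end of the path.

Now walk along the path and keep your eye on C8, the carbon that changes its oxygen partner, and on how tightly C4 still holds O6. At the top of the profile the calculation finds that at 41% of the stretch of the path in which the bonds change the electronic energy at B3LYP-D3(BJ)/def2-SVP in the gas phase is 63.9 kcal/mol above the minimum at the reactant end of the path, with C8-O6 at 2.17 Å (bond order 0.28), C8-O5 at 2.36 Å (0.29), C4-O6 at 1.56 Å (0.68). Set the two contacts of C8 side by side there and read for yourself how each stands.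

The height of that point is the barrier. Computed on the path itself, it is a 63.9 kcal/mol barrier in electronic energy above the minimum at the reactant end of the path at B3LYP-D3(BJ)/def2-SVP in the gas phase. A second treatment on the same geometries gives a 68.8 kcal/mol barrier in electronic energy above the minimum at the reactant end of the path at ωB97M-V/def2-TZVP//B3LYP-D3(BJ)/def2-SVP in the gas phase.

Then the question of sequence at C8. Here along the path C8-O6 lags behind C8-O5.

What remains is the product end. Look there at whether C8 has settled on O6, and at how wide the gaps between C8 and O5 and between C4 and O6 have become. Close to the end of the stretch, at 99% of the stretch of the path in which the bonds change the electronic energy at B3LYP-D3(BJ)/def2-SVP in the gas phase is 16.0 kcal/mol above the minimum at the reactant end of the path, with C8-O6 at 1.47 Å (bond order 0.88), C8-O5 at 2.75 Å (0.02), C4-O6 at 2.21 Å (0.10).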